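Student: How high is the barrier for taking dihydrogen out of `O=CCOC=O`, and what does the saddle point look like?

The forecaster thought at once of a four-centre loss of hydrogen next to a carbonyl group. Let me put the structures down, and then retell that reasoning. The labelled reaction is `O=CO[CH2:4][CH:3]=O>>[H][H].O=CO[CH:4]=[C:3]=O`. In the reactant, C3 is the aldehyde carbon and carries H3, and its neighbour C4 carries H4 and the oxygen of the formate group. Between reactant and products C3-H3 breaks, C4-H4 breaks, and H3-H4 forms. The reacting atoms C3, C4, H4 and H3 make a ring of four atoms at the transition state.

The forecaster reasoned that such a four-centre elimination is electronically unfavourable, so the barrier should be high. It thought that the oxygen on C4 could donate into the developing pi system, and that this should bring the barrier down slightly. On the two breaking bonds, the forecaster judged the formyl bond C3-H3 to be the weaker one. It reasoned that an acylium-like C3 would tolerate the loss of a hydride, so C3-H3 should be strongly stretched at the saddle point. C4-H4 was expected to be stretched less. With both breaking bonds elongated and the contact between the two hydrogens developed, the forecaster judged that the transition state would be late.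

The data set of Grambow, Pattanaik and Green gives the saddle point and the energies at ωB97X-D3/def2-TZVP: electronic energies in the gas phase, each side as the set optimised it, the molecules of a side together as one complex. Ours, at B3LYP-D3(BJ)/def2-SVP on the set's geometries, are the bond orders (Wiberg, IAO basis), the IAO charges and any energy named at that level. The set checked that the motion of the imaginary mode fits the bonds that change, and it reports no path followed down from the saddle point.

Take the geometry at the aldehyde carbon to begin with. The optimised structures have C3-H3 measuring 1.11 Å in the reactant and C3-H3 measuring 1.31 Å at the transition state. For this bond, the forecast of 1.65 Å for C3-H3 is 0.34 Å longer than the calculated value. Now turn to the neighbouring carbon. There one finds C4-H4 measuring 1.09 Å in the reactant and C4-H4 measuring 1.69 Å at the transition state. The forecast of 1.40 Å for C4-H4 is 0.29 Å shorter than the calculated value. Setting the two breaking bonds side by side, C4-H4 at the transition state, 1.69 Å, is longer than C3-H3, 1.31 Å. The bond orders speak to the same pair: the bond order of C3-H3 at the transition state, 0.48, is larger than that of C4-H4, 0.23. The new bond between the hydrogens shows H3-H4 measuring 1.00 Å at the transition state, against H3-H4 measuring 0.75 Å in the products' complex.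

You asked about the height. The data set's energies include a 42.7 kcal/mol reaction energy. Seen from the other side there is a reverse barrier of 41.7 kcal/mol above the products' complex. In the forward direction the calculation finds a barrier above the reactant that comes to 84.4 kcal/mol. On that number, the blind forecast of 82.0 kcal/mol for the barrier lies 2.4 kcal/mol under the calculated value.

What remains is how far each bond has come at the saddle point. In shares of bond order, C4-H4 has made 75% of its change in bond order at the transition state, and C3-H3 has made 46% of its change in bond order. For the new bond, H3-H4 has made 31% of its change in bond order. Over all of them, the three forming and breaking bonds have made 51% of their change in bond order on average. As to where the saddle point stands between the two sides, the blind forecast that the transition state would be late does not hold: the transition state is central.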